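Which bonds have to break, and which have to rise in order, in `COC(OC)/C(C)=[C:6]1/[CH2:8][C:7](=O)[O:5]1>>COC(OC)C(C)=[C:6]=[O:5].O=[C:7]=[CH2:8]`?

As drawn, from left to right, this step is a [2+2] cycloreversion of a 4-alkylidene beta-lactone to two ketenes.

C8-C6 and C7-O5 are the two bonds that break, and they share no atom. C8-C7 rises to a double bond, and O5-C6 rises to a double bond. No bond forms between atoms that are apart in the reactant: the four bonds that change are the four bonds of one ring.

What does that ring look like? `COC(OC)/C(C)=[C:6]1/[CH2:8][C:7](=O)[O:5]1` has a four-membered ring of C6, C8, C7 and O5. C7 is a carbonyl carbon, bonded to O5 and C8 and bearing the carbonyl oxygen outside the ring. C8 is a methylene carbon with two hydrogens, set between C6 and C7. O5 links C7 to C6.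

What sits on C6? It bears no hydrogen. It carries a double bond to a carbon outside the ring, and that carbon bears a methyl group and a dimethoxymethyl group, which is one carbon with one hydrogen and two methoxy groups. None of these groups takes part in a bond change as drawn.

What is new on the right of the arrow? The ring is gone, and two molecules stand in place of one. `COC(OC)C(C)=[C:6]=[O:5]` holds C6 and O5: C6 now bears two double bonds, one to O5 and one to the carbon with the methyl and dimethoxymethyl groups. `[CH2:8]=[C:7]=O` holds C7 and C8: C7 bears two double bonds, one to C8 and one to the carbonyl oxygen, and C8 keeps its two hydrogens.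

Barriers from the reactant at its lowest located minimum, in electronic energy, in the gas phase, on geometries optimised at B3LYP-D3(BJ)/def2-SVP.

-4.2 kcal/mol: by so much this step's barrier moves from B3LYP-D3(BJ)/def2-SVP, 51.5 kcal/mol, to B3LYP-D3(BJ)/def2-TZVP, 47.3 kcal/mol. Among the 42 steps of its class computed alike the median move is -4.1 kcal/mol; between -4.5 kcal/mol and -3.4 kcal/mol lie eight of ten: this step lies inside that span. Add the class's median to a barrier at B3LYP-D3(BJ)/def2-SVP: in eight of ten or more of these steps the sum lay within 0.7 kcal/mol of the barrier at B3LYP-D3(BJ)/def2-TZVP; on a next step of the class allow for as much. This step's own sum, 47.4 kcal/mol, misses its barrier at B3LYP-D3(BJ)/def2-TZVP by 0.1 kcal/mol: within the allowance; taken as it is, the barrier at B3LYP-D3(BJ)/def2-SVP misses that at B3LYP-D3(BJ)/def2-TZVP by 4.2 kcal/mol; this step is one of the 42 steps counted.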